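The question is how a four-membered ring ketone bearing a methoxy and a methyl group opens, by which two paths, and how high each barrier is.

The reactant `COC1=CC(=O)[C@@H]1C` is a four-membered carbon ring. In the labelled form `CO[C:3]1=[CH:7][C:1](=O)[C@@H:6]1C`, C1 carries the carbonyl oxygen and C3 carries the methoxy group. C3 is joined by the ring double bond to C7, which bears one hydrogen. C6 carries the methyl group and one hydrogen, and it is the stereocentre. C1-C6 breaks. C1-C7 rises to a double bond, C3-C6 rises to a double bond, and C7-C3 drops to a single bond. C1 ends as the central carbon of a ketene.

The same bonds change on both paths. The paths go by the name of the new alkene: the E-alkene path gives `C/C=C(\C=C=O)OC` and the Z-alkene path gives `C/C=C(/C=C=O)OC`. Written out, the two steps are `CO[C:3]1=[CH:7][C:1](=O)[C@@H:6]1C>>CO/[C:3]([CH:7]=[C:1]=O)=[CH:6]/C` and `CO[C:3]1=[CH:7][C:1](=O)[C@H:6]1C>>CO/[C:3]([CH:7]=[C:1]=O)=[CH:6]\C`. The reactants drawn in these two steps are mirror images, but either enantiomer can take either path.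

From the structures one would expect the methyl group on the breaking carbon to steer the choice. The forecaster pictured that methyl turning outward on the Z-alkene path and inward on the E-alkene path. The forecaster argued that an inward methyl would press against the developing ketene end. It reasoned that outward rotation would avoid this contact. It judged that the methoxy group cis to the methyl in the Z-alkene would trim that outward preference without reversing it. The forecaster expected that the Z-alkene path would have the lower barrier, and it guessed a size for the gap.

For the energies, unless something else is named, an energy here is an electronic energy at ωB97M-V/def2-TZVP on geometries from B3LYP-D3(BJ)/def2-SVP in the gas phase, and a barrier is counted from the reactant at its lowest located minimum. As to the two barriers, the blind forecast that the Z-alkene path would have the lower barrier holds: the barrier in electronic energy above the reactant at its lowest located minimum at ωB97M-V/def2-TZVP//B3LYP-D3(BJ)/def2-SVP in the gas phase on the Z-alkene path, 27.4 kcal/mol, is lower than that on the E-alkene path, 30.6 kcal/mol. The blind forecast of 3.0 kcal/mol for the gap by which the Z-alkene path would lie below the other, both barriers taken in electronic energy above the reactant at its lowest located minimum at ωB97M-V/def2-TZVP//B3LYP-D3(BJ)/def2-SVP in the gas phase, came out 0.2 kcal/mol too small, which counts as a hit.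

The barrier in electronic energy above the reactant at its lowest located minimum at ωB97M-V/def2-TZVP//B3LYP-D3(BJ)/def2-SVP in the gas phase of the Z-alkene path lies 3.2 kcal/mol below that of the E-alkene path, and the Z-alkene path is favoured over the E-alkene path, of the paths computed.

The transition states come next. The bond orders are of Wiberg's kind, in the IAO basis and the charges are IAO charges, at B3LYP-D3(BJ)/def2-SVP. The two paths are about the same in the C1-C6 distance, the charge on C1 and the charge on C6, all at the transition state. In their position on the path, the E-alkene transition state is late, while the Z-alkene transition state is central.

Turning from the saddle points to the separated molecules, the reaction energy in electronic energy between the separate, relaxed molecules of the two sides at ωB97M-V/def2-TZVP//B3LYP-D3(BJ)/def2-SVP in the gas phase on the Z-alkene path, 7.5 kcal/mol, is higher than that on the E-alkene path, 4.8 kcal/mol.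

The last question is how the two barriers look at the level of the geometries: the barrier in electronic energy above the reactant at its lowest located minimum at B3LYP-D3(BJ)/def2-SVP in the gas phase on the Z-alkene path, 23.8 kcal/mol, is lower than that on the E-alkene path, 27.3 kcal/mol.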